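`C[C@H:2]1[CH:7]=[C:4](c2ccncc2)[CH2:8][C:3]1=[O:9]>>C/[CH:2]=[CH:7]/[C:4](c1ccncc1)=[CH2:8].[C-:3]#[O+:9]`

`C[C@H:2]1[CH:7]=[C:4](C=O)[CH2:8][C:3]1=[O:9]>>C/[CH:2]=[CH:7]/[C:4](C=O)=[CH2:8].[C-:3]#[O+:9]`

Each of the two reactions drawn here, read from left to right, is a cheletropic loss of carbon monoxide from a cyclic ketone to a diene.

Common to the 4-pyridyl member and the formyl member is the skeleton of the reactant: a five-membered carbon ring with a ketone, a ring double bond and a methyl group on a stereocentre. Going round the ring, C3 is the ketone carbon bearing O9, C2 bears the methyl group, C7 and C4 are the double-bonded pair, and C8 is a methylene carbon between C4 and C3. In both reactions C2-C3 and C8-C3 break, and C3 departs with O9. C2-C7 rises to a double bond, C4-C8 rises to a double bond, and C7-C4 drops to a single bond. C3-O9 is drawn as a triple bond in the product. The members differ in one group, the one on C4: a pyridine ring bound through the carbon para to its nitrogen in the 4-pyridyl member, a formyl group in the formyl member. C4 is an end of neither breaking bond; it stands next to C8, an end of C8-C3. The products are carbon monoxide and an open-chain conjugated diene, with a trans double bond at C2-C7, a methylene end at C8, and the varied group on C4.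

Either member's barrier starts from the reactant at its lowest located minimum; one set of geometries, from B3LYP-D3(BJ)/def2-SVP, serves both levels; every barrier below is an electronic energy in the gas phase; at 1.0 kcal/mol or less a gap counts as too close to call.

At B3LYP/def2-SVP the barrier is 53.3 kcal/mol for the 4-pyridyl member and 49.8 kcal/mol for the formyl member, a gap of 3.5 kcal/mol with the formyl member as the lower.

At B3LYP-D3(BJ)/def2-SVP one finds a barrier of 52.6 kcal/mol for the 4-pyridyl member and of 49.6 kcal/mol for the formyl member; between the two lies a gap of 3.0 kcal/mol, the formyl member being the lower.

Going from B3LYP/def2-SVP to B3LYP-D3(BJ)/def2-SVP, the barrier of the 4-pyridyl member moves by -0.7 kcal/mol, that of the formyl member by -0.2 kcal/mol; the gap between the two, counted as the formyl member's barrier less the 4-pyridyl member's, changes from -3.5 kcal/mol to -3.0 kcal/mol, by 0.5 kcal/mol.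

Among 320 counted pairs that 264 reactions of the class form, barriers move by 1.0 kcal/mol in the median, gaps by 0.3 kcal/mol, each taken without its sign; in eight of ten pairs the gap moves by 0.6 kcal/mol at most; among the 129 pairs with a called gap at B3LYP/def2-SVP the order is the same at B3LYP-D3(BJ)/def2-SVP for 110, the other way round for none and too close to call for 19; this pair is among those counted.

Turning to a further pair of the class, the gap at B3LYP-D3(BJ)/def2-SVP is usually found within 0.6 kcal/mol of the gap at B3LYP/def2-SVP; against a gap's 0.3 kcal/mol, a barrier's own median move is 1.0 kcal/mol: twice as much or more; how true either level is lies outside these numbers.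

For this pair the gap's move is 0.5 kcal/mol: within the 0.6 kcal/mol of eight in ten; the pair's order holds: the formyl member has the lower barrier at B3LYP/def2-SVP and at B3LYP-D3(BJ)/def2-SVP.

How often such an estimate holds was counted on some computed cases of the class; for further cases it may hold less often.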